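`C[C:9]1=[CH:3][C@H:2](c2ccccc2)[O:6][C:7](=O)[CH2:4]1`

A phenyl group and one hydrogen sit on C2, which also carries the ring oxygen O6 and is the one stereogenic carbon of the reactant as drawn. Its neighbour C3 bears one hydrogen and is doubly bonded to C9, and C9 bears a methyl group. C4 is a methylene carbon that stands between C9 and the carbonyl carbon C7, and C7 holds O6 and the carbonyl oxygen.

The reactant, `CC1=C[C@H](c2ccccc2)OC(=O)C1`, is a cyclic ester: a ring of six atoms with one oxygen in it, one carbon-carbon double bond and one carbonyl group. With labels on the reacting atoms, the reaction is `C[C:9]1=[CH:3][C@H:2](c2ccccc2)[O:6][C:7](=O)[CH2:4]1>>C[C:9](/[CH:3]=[CH:2]/c1ccccc1)=[CH2:4].O=[C:7]=[O:6]`.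

Two bonds of the ring break here: C4-C7 breaks and C2-O6 breaks, and the ring opens into two molecules. In the same step C4-C9 rises to a double bond, C3-C2 rises to a double bond, and C9-C3 drops to a single bond. O6-C7 also rises to a double bond.

C7 leaves with both of its oxygens as carbon dioxide, `O=C=O`. The four carbons C4, C9, C3 and C2 remain as the open chain of the diene `[CH2:4]=[C:9](C)/[CH:3]=[CH:2]/c1ccccc1`. In this diene the methyl group is still on C9, now an inner carbon of the chain. The phenyl group is still on C2, now at one end of the chain, and C4 is the methylene end at the other. C3 keeps its one hydrogen, C2 its one hydrogen and C4 both of its hydrogens, so no hydrogen moves between atoms. The stereogenic carbon of the reactant has become a carbon of a double bond, and that double bond is drawn in the (E) form. Every atom of the reactant is found in one of the two products.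

For this reaction's class there is a card, counted over 53 reactions that we computed ourselves; as drawn, each is a retro-hetero-Diels-Alder loss of carbon dioxide from a 3,6-dihydro-2-pyranone to a diene, and each has a path that joins its two ends; all of them are computed here along the path that forms the new stereogenic double bond in the (E) form, and start from a 3,6-dihydro-2-pyranone with groups at position 6 and on the double bond. The level is ωB97M-V/def2-TZVP//B3LYP-D3(BJ)/def2-SVP in the gas phase, the energies are electronic, and a barrier counts from the minimum at the reactant end of the path. The card's barriers have a median of 40.6 kcal/mol; eight of ten lie between 36.3 kcal/mol and 50.2 kcal/mol. How far such an estimate carries, the members show: left out in turn and given the median of the others, they are missed by 4.9 kcal/mol on the mean; for 21% of them the estimate lies within two kcal/mol. Left out in its turn, this reaction is given 40.7 kcal/mol. Calculated, the barrier is 36.0 kcal/mol. That lies under the lower end of the span of the card's middle eight tenths. The estimate is 4.7 kcal/mol too high; this miss is about as large as the card's mean error, 4.9 kcal/mol. At the saddle point, C4-C7: between 1.69 Å and 1.81 Å in eight of ten of the card's reactions, 1.74 Å by the card's estimate, 1.70 Å in the calculation; C2-O6: between 2.20 Å and 2.26 Å in eight of ten of the card's reactions, 2.23 Å by the card's estimate, 2.27 Å in the calculation. Judged by how far the bond changes have come, the transition state is central.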